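Take the reaction as drawn, and look at the groups on and next to its reacting atoms: `FC(F)[C:4]#[N+:2][S-:5].CC[C:3](C=O)=[CH2:6]>>CC[C@@:3]1(C=O)[S:5][N:2]=[C:4](C(F)F)[CH2:6]1`. The step drawn here, read from left to right, is a 1,3-dipolar cycloaddition of a nitrile sulfide to an alkene.

What do you see in the nitrile sulfide, `FC(F)[C:4]#[N+:2][S-:5]`? You have a short chain of three reacting atoms. C4 is joined to N2 by a triple bond, and N2 is joined to S5 by a single bond. N2 carries the formal positive charge and S5 the formal negative charge. C4 bears a difluoromethyl group, and S5 is the bare end of the chain.

And what do you see in the alkene, `CC[C:3](C=O)=[CH2:6]`? Its double bond is C6-C3, and the two ends of that bond differ. C3 bears an ethyl group and a formyl group, so it has two substituents and no hydrogen. C6 is a methylene end with two hydrogens.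

Which atoms meet? Two bonds form. C4-C6 joins the carbon end of the nitrile sulfide to the methylene end of the alkene, and S5-C3 joins the sulfur end to the carbon with the ethyl and formyl groups. C4-N2 drops from a triple to a double bond, and C6-C3 drops to a single bond.

What is new in the product, `CC[C@@:3]1(C=O)[S:5][N:2]=[C:4](C(F)F)[CH2:6]1`? It has a five-membered ring that holds sulfur and nitrogen next to each other, and it carries no formal charges. C3 now bears the ethyl group, the formyl group, S5 and C6, and it is drawn as a stereocentre with one configuration. C4 still bears the difluoromethyl group.

The geometries come from B3LYP-D3(BJ)/def2-SVP; the barriers, electronic energies in the gas phase, count from the complex of the two partners. The two molecules first bind to a complex that lies 2.5 kcal/mol below them at B3LYP/def2-SVP; from the separated molecules the saddle point stands at 7.9 kcal/mol: the barriers here count from the complex, where the climb starts. The depth of the complex is no sharp number here: in a double-zeta basis close partners borrow each other's basis functions, and that lowers both the complex and the transition state by a few kcal/mol against the separated molecules.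

From B3LYP/def2-SVP to B3LYP-D3(BJ)/def2-SVP this step's barrier goes from 10.4 kcal/mol to 8.5 kcal/mol: by -1.9 kcal/mol. For that change the class's median is -2.7 kcal/mol over 667 steps computed alike; eight of ten lie between -3.8 kcal/mol and -1.2 kcal/mol; this step lies inside that span. Add the class's median to a barrier at B3LYP/def2-SVP: in eight of ten or more of these steps the sum lay within 1.5 kcal/mol of the barrier at B3LYP-D3(BJ)/def2-SVP; on a next step of the class allow for as much. For this step the sum is 7.7 kcal/mol and the barrier at B3LYP-D3(BJ)/def2-SVP 8.5 kcal/mol: 0.8 kcal/mol apart, within the allowance; taken as it is, the barrier at B3LYP/def2-SVP misses that at B3LYP-D3(BJ)/def2-SVP by 1.9 kcal/mol; this step is itself among the 667 steps counted.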